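Let us start with what we can read off the board. For the methyl member we draw `O=C(c1cccc([C:4]#[N+:3][S-:8])c1)C(F)(F)F.C[CH:2]=[CH2:5]>>C[C@@H:2]1[C:4](c2cccc(C(=O)C(F)(F)F)c2)=[N:3][S:8][CH2:5]1`, and for the methoxy member we draw `O=C(c1cccc([C:4]#[N+:3][S-:8])c1)C(F)(F)F.CO[CH:2]=[CH2:5]>>CO[C@H:2]1[C:4](c2cccc(C(=O)C(F)(F)F)c2)=[N:3][S:8][CH2:5]1`. On one side stands a chain of three atoms, C4, N3 and S8, with a formal plus on N3 and a formal minus on S8. C4 carries a benzene ring, and that ring holds a trifluoroacetyl group in the meta position. The ring atoms gain and lose no bond. On the other side stands an alkene, with C2 double-bonded to C5. C5 is a bare methylene end. C2 holds one hydrogen and the group we vary, a methyl group in one member and a methoxy group in the other. In the product, C4-C2 is a new bond, S8-C5 is a new bond, C4-N3 drops from a triple to a double bond, and C2-C5 drops to a single bond. The group we change sits directly on C2, an atom that gains a bond.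

From these structures alone, what would one expect? The forecaster reasoned that the trifluoroacetyl group would pull density away from C4 and make it the electrophilic end of the chain. It reasoned that the alkene would then react through its filled orbital. The forecaster argued that whatever raised that orbital should speed the closure. It thought a methoxy group on C2 would push density into the double bond more strongly than a methyl group would. The forecaster concluded that the methoxy member would have the lower barrier, and it guessed a definite gap in that direction.

Energies are given in electronic energy at ωB97M-V/def2-TZVP//B3LYP-D3(BJ)/def2-SVP in the gas phase, unless something else is named, and a barrier is counted from the separated molecules. On the order of the two members, the blind forecast that the methoxy member would have the lower barrier does not hold: the barrier in electronic energy above the separated molecules at ωB97M-V/def2-TZVP//B3LYP-D3(BJ)/def2-SVP in the gas phase for the methyl member, 9.2 kcal/mol, is lower than that for the methoxy member, 11.5 kcal/mol. The blind forecast of 2.0 kcal/mol for the gap by which the methoxy member would lie below the other, both barriers taken in electronic energy above the separated molecules at ωB97M-V/def2-TZVP//B3LYP-D3(BJ)/def2-SVP in the gas phase, came out 4.3 kcal/mol too large.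

Stated from one member to the other, the barrier in electronic energy above the separated molecules at ωB97M-V/def2-TZVP//B3LYP-D3(BJ)/def2-SVP in the gas phase of the methyl member lies 2.3 kcal/mol below that of the methoxy member. For a second comparison of the two barriers, the barrier in electronic energy above the separated molecules at B3LYP-D3(BJ)/def2-SVP in the gas phase for the methoxy member, 6.3 kcal/mol, is higher than that for the methyl member, 4.8 kcal/mol.

Now we ask where each step ends. The reaction energy in electronic energy between the separate, relaxed molecules of the two sides at ωB97M-V/def2-TZVP//B3LYP-D3(BJ)/def2-SVP in the gas phase for the methyl member, -54.6 kcal/mol, is lower than that for the methoxy member, -50.0 kcal/mol.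

Then we turn to the transition states themselves. By bond order is meant the Wiberg bond order in the IAO basis, by charge the IAO charge, at B3LYP-D3(BJ)/def2-SVP. The transition state is early in both members. The two members are about the same in the share of its change in bond order that C4-C2 has made, the share of its change in bond order that S8-C5 has made, the charge on C4 and the charge on S8, all at the transition state.

We give our attention to the two alkene carbons. The group we changed stands on C2, and we ask about that atom now. On that carbon, the charge on C2 at the transition state of the methyl member, -0.14 e, is more negative than that at the transition state of the methoxy member, 0.04 e. Its neighbour C5 is the methylene end that meets S8. At that end, the charge on C5 at the transition state of the methyl member, -0.28 e, is more positive than that at the transition state of the methoxy member, -0.34 e.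

Does the charge on C5 go along with the barrier in this pair?

In this pair the lower barrier in electronic energy above the separated molecules at ωB97M-V/def2-TZVP//B3LYP-D3(BJ)/def2-SVP in the gas phase goes with the less negative charge on C5 at the transition state.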